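Let us start with what you can read straight off the drawing, `O=CC[NH:7][CH:1]=O`. N7 carries three things: the hydrogen H7, the formyl carbon C1, and a methylene group that leads on to an aldehyde. C1 carries its own oxygen and the hydrogen H1. So the two hydrogens that matter sit on neighbouring atoms.

What has to happen? Look at the products, `[H][H]` and `O=[C:1]=[N:7]CC=O`. C1-H1 breaks, N7-H7 breaks, and H7-H1 forms as the new bond of the hydrogen molecule. N7-C1, drawn single at the start, rises to a double bond. The four reacting atoms H1, C1, N7 and H7 make up a ring of four atoms at the transition state. The methylene group and the aldehyde are drawn the same on both sides of the arrow.

Before any number, what would you expect from these structures alone? A forecaster who saw only the drawings reasoned that two bonds to hydrogen must be given up in a tight four-membered arrangement with poor overlap, and it expected the barrier to be costly for that reason. The forecaster thought the hydrogen on C1 to be hydridic and the one on N7 to be protic, and it expected this to give some help to the step but not enough to make it cheap. The forecaster assumed that the products are less stable than the amide, so the transition state should look like the products and come late. It expected H1 to begin bonding to H7 while H7 was still attached to N7, so that H7-H1 would change before N7-H7. The forecaster pictured no intermediate, with the whole change expected in one stage.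

Now we walk along the path from the reactant end, and we need two conventions. On the energies, barriers are counted from the minimum at the reactant end of the path; unless something else is named they are given in electronic energy, in the gas phase, at B3LYP-D3(BJ)/def2-SVP. On the electronic bookkeeping, the charges are IAO charges and the bond orders are of Wiberg's kind, in the IAO basis.

Where do the four atoms stand on the way up? Keep your eye on the two hydrogens and on the distance between them: 21% into the stretch of the path in which the bonds change, the electronic energy at B3LYP-D3(BJ)/def2-SVP in the gas phase stands at 69.3 kcal/mol above the minimum at the reactant end of the path; H7-H1 is 1.25 Å long (bond order 0.10), C1-H1 is 1.38 Å long (0.65), N7-H7 is 1.18 Å long (0.66).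

How high is the top? At the saddle point the calculation gives a barrier in electronic energy above the minimum at the reactant end of the path at B3LYP-D3(BJ)/def2-SVP in the gas phase that comes to 84.1 kcal/mol. A second look at the same geometry yields a barrier in electronic energy above the minimum at the reactant end of the path at ωB97M-V/def2-TZVP//B3LYP-D3(BJ)/def2-SVP in the gas phase that comes to 87.1 kcal/mol. On the height, then, the blind forecast of 78.0 kcal/mol for the barrier in electronic energy above the minimum at the reactant end of the path at B3LYP-D3(BJ)/def2-SVP in the gas phase lies 6.1 kcal/mol under the calculated value.

And where along the stretch does that top sit? The transition state lies at 41% of the stretch of the path in which the bonds change. The blind forecast that the transition state would be late does not hold: judged by how far the bond changes have come, the transition state is central.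

Next, step just beyond the saddle point and look at the same three distances again, this time asking how the two hydrogens stand to each other and to their old partners: 52% into the stretch of the path in which the bonds change, the electronic energy at B3LYP-D3(BJ)/def2-SVP in the gas phase stands at 80.9 kcal/mol above the minimum at the reactant end of the path; H7-H1 is 0.89 Å long (bond order 0.53), C1-H1 is 1.58 Å long (0.23), N7-H7 is 1.50 Å long (0.18).

Do the two bonds that break go their separate ways? In the computed path, along the path N7-H7 and C1-H1 change together. What about the new bond against the bond to nitrogen? The blind forecast that H7-H1 would change before N7-H7 along the path has the numbers leaning against it: they put N7-H7 ahead, though not by enough on every measure for a firm call.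

One question is left, the number of stages: the forecast that the path would run in one stage holds: along the path the bonds change in one stage.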